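`COC(=O)c1ccc([C:3]2=[C:8](Cl)[CH2:5][C:9](=[O:6])[CH2:7]2)cc1`

A chlorine atom sits on C8 and a benzene ring on C3, and these two carbons share the double bond of the five-membered ring in `COC(=O)c1ccc([C:3]2=[C:8](Cl)[CH2:5][C:9](=[O:6])[CH2:7]2)cc1`. The benzene ring carries a methyl ester group para to C3. C5 and C7 are methylene carbons, and each bears two hydrogens. C5 stands between C8 and the ketone carbon C9, and C7 stands between C3 and C9. O6 is the carbonyl oxygen on C9, so the ketone group lies opposite the carbon-carbon double bond in the ring.

What does the whole step look like as drawn? It is `COC(=O)c1ccc([C:3]2=[C:8](Cl)[CH2:5][C:9](=[O:6])[CH2:7]2)cc1>>COC(=O)c1ccc([C:3]([C:8](Cl)=[CH2:5])=[CH2:7])cc1.[C-:9]#[O+:6]`.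

The step drawn here, read from left to right, is a cheletropic loss of carbon monoxide from a cyclic ketone to a diene.

Which bonds are lost? C5-C9 breaks and C7-C9 breaks, in the same step. These are the two ring bonds of the ketone carbon, and no new sigma bond forms anywhere in the drawing. C9 leaves the ring with O6 as its only partner.

What becomes of the departing pair of atoms? C9-O6, a double bond in the reactant, is drawn as a triple bond in `[C-:9]#[O+:6]`, with a formal negative charge on C9 and a formal positive charge on O6.

What becomes of the four ring carbons left behind? C5-C8 rises to a double bond, C3-C7 rises to a double bond, and C8-C3 drops to a single bond. The ring is gone, and `[CH2:5]=[C:8](Cl)[C:3](=[CH2:7])c1ccc(C(=O)OC)cc1` is an open diene with methylene ends at C5 and C7, chlorine on C8 and the benzene ring on C3. The ester group and the benzene ring have no bond on the list of changes.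

On geometries from B3LYP-D3(BJ)/def2-SVP throughout: electronic energies in the gas phase, with barriers from the reactant at its lowest located minimum.

This step's barrier is 56.3 kcal/mol at M06-2X/def2-TZVP and 58.0 kcal/mol at ωB97M-V/def2-TZVP: it moves by +1.7 kcal/mol.

Over 378 steps of the class, computed alike, that change has a median of +2.4 kcal/mol; its middle eight tenths run from +2.0 kcal/mol to +2.7 kcal/mol: this step lies under the lower end of that span.

In eight of ten or more of these steps the class's median, added to the barrier at M06-2X/def2-TZVP, gave the barrier at ωB97M-V/def2-TZVP to within 0.4 kcal/mol: on a next step of the class computed alike allow for that much.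

Held against this step: the sum, 58.7 kcal/mol, lies 0.7 kcal/mol from the barrier at ωB97M-V/def2-TZVP, 58.0 kcal/mol: outside the allowance.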